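Question: what does "the barrier" of the cycloaddition `FC(F)(F)[C:3]([CH:4]=[CH2:9])=[O:6].C1CO[CH:1]=[CH:7]C1>>FC(F)(F)[C:3]1=[CH:4][CH2:9][C@H:1]2OCCC[C@H:7]2[O:6]1` mean, and how does its value depend on how it is quoted?

Answer. Two bonds have to be made: C9-C1 forms, and O6-C7 forms. No bond is broken outright. Within the enone `FC(F)(F)[C:3]([CH:4]=[CH2:9])=[O:6]`, C9-C4 drops to a single bond, C3-O6 drops to a single bond, and C4-C3 rises to a double bond. Within the cyclic enol ether `C1CO[CH:1]=[CH:7]C1`, C1-C7 drops to a single bond. C1 carries the ring oxygen of that partner, and C3 carries the trifluoromethyl group. The product `FC(F)(F)C1=CC[C@H]2OCCC[C@H]2O1` holds two fused rings of six atoms each. At the transition state the reacting atoms form a ring of six atoms, and its shape is exo.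

The structures leave these points open. How high is the saddle point above the two separated molecules? How does that height depend on the level at which the energy is evaluated? What does a continuum solvent do to it?

A convention comes before any value: the level is ωB97M-V/def2-TZVP//B3LYP-D3(BJ)/def2-SVP in the gas phase and the energies are given in electronic energy, unless something else is named; a barrier is counted from the separated molecules. Under this convention the calculation finds a barrier of 23.6 kcal/mol in electronic energy above the separated molecules at ωB97M-V/def2-TZVP//B3LYP-D3(BJ)/def2-SVP in the gas phase.

The same saddle point carries other values as well. Set side by side, with the saddle point and the minima on both sides kept as optimised at B3LYP-D3(BJ)/def2-SVP, the barrier in electronic energy above the separated molecules in the gas phase comes to 16.4 kcal/mol at B3LYP-D3(BJ)/def2-SVP, 16.0 kcal/mol at B3LYP-D3(BJ)/6-31G(d), 21.4 kcal/mol at M06-2X/6-311+G(d,p), 17.6 kcal/mol at PBE0-D3(BJ)/def2-TZVP and 23.6 kcal/mol at ωB97M-V/def2-TZVP.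

Next come the shifts against the level of the geometry itself. For the other small basis, in electronic energy in the gas phase, the change from B3LYP-D3(BJ)/def2-SVP to B3LYP-D3(BJ)/6-31G(d)//B3LYP-D3(BJ)/def2-SVP moves the barrier, counted from the separated molecules, by 0.5 kcal/mol, which counts as about the same. For the next functional, in electronic energy in the gas phase, the change from B3LYP-D3(BJ)/def2-SVP to M06-2X/6-311+G(d,p)//B3LYP-D3(BJ)/def2-SVP raises the barrier, counted from the separated molecules, by 4.9 kcal/mol. For the third, in electronic energy in the gas phase, the change from B3LYP-D3(BJ)/def2-SVP to PBE0-D3(BJ)/def2-TZVP//B3LYP-D3(BJ)/def2-SVP raises the barrier, counted from the separated molecules, by 1.2 kcal/mol.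

The medium comes at the end, with two solvents and two continuum models for each. For acetonitrile, going from the gas phase to a conductor-like polarizable continuum model of acetonitrile at B3LYP-D3(BJ)/def2-SVP, in electronic energy, moves the barrier, counted from the separated molecules, by 0.3 kcal/mol, which counts as about the same. With the other model of that solvent, going from the gas phase to the SMD (solvation model based on density) continuum model of acetonitrile at B3LYP-D3(BJ)/def2-SVP, in electronic energy, moves the barrier, counted from the separated molecules, by 0.0 kcal/mol, which counts as about the same. For toluene, going from the gas phase to a conductor-like polarizable continuum model of toluene at B3LYP-D3(BJ)/def2-SVP, in electronic energy, moves the barrier, counted from the separated molecules, by 0.2 kcal/mol, which counts as about the same. Finally, going from the gas phase to the SMD (solvation model based on density) continuum model of toluene at B3LYP-D3(BJ)/def2-SVP, in electronic energy, moves the barrier, counted from the separated molecules, by 0.4 kcal/mol, which counts as about the same.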